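In `CS(=O)(=O)[N:5]=[N+:4]=[N-:1]` the methanesulfonyl group sits on N5, and the azide chain runs from N5 through N4 to the terminal atom N1, which carries no substituent. In `CC/[CH:9]=[CH:3]\C` the double bond joins C9, which bears the ethyl group, to C3, which bears the methyl group. Each of these two carbons also carries one hydrogen, and the two alkyl groups stand cis across the double bond.

The two ends of the azide chain can meet the two ends of the alkene in two ways, and each way closes a five-membered ring of three nitrogens and two carbons. On path 2, drawn as `CS(=O)(=O)[N:5]=[N+:4]=[N-:1].CC/[CH:9]=[CH:3]\C>>CC[C@H:9]1[N:5](S(C)(=O)=O)[N:4]=[N:1][C@H:3]1C`, N5-C9 and N1-C3 form, and the sulfonyl-bearing nitrogen comes to stand beside the ethyl-bearing carbon. On path 1, drawn as `CS(=O)(=O)[N:5]=[N+:4]=[N-:1].CC/[CH:9]=[CH:3]\C>>CC[C@H:9]1[N:1]=[N:4][N:5](S(C)(=O)=O)[C@H:3]1C`, N5-C3 and N1-C9 form, and the same nitrogen comes to stand beside the methyl-bearing carbon. On both paths the bond between C3 and C9 drops to a single bond, and so does N5-N4. The paths differ in which ring they close, `CC[C@@H]1[C@H](C)N=NN1S(C)(=O)=O` on path 2 and `CC[C@H]1N=NN(S(C)(=O)=O)[C@H]1C` on path 1.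

From the structures alone, two small effects might be expected to pull in opposite directions. The forecaster reasoned that ethyl was slightly larger than methyl and that path 1 would give the sulfonyl group a little more room. The forecaster argued that the alkene would act as the donor and that path 2 should gain from pairing C3 with the terminal nitrogen N1. The forecaster thought that this second effect would be faint, because ethyl and methyl should differ very little in donating ability. The forecaster judged that the two effects would roughly cancel and that the two barriers would come out about the same.

Unless something else is named, barriers are counted from the separated molecules and given in electronic energy, in the gas phase, at ωB97M-V/def2-TZVP//B3LYP-D3(BJ)/def2-SVP. The blind forecast that the two barriers would come out about the same holds: the barrier in electronic energy above the separated molecules at ωB97M-V/def2-TZVP//B3LYP-D3(BJ)/def2-SVP in the gas phase on path 1, 17.9 kcal/mol, and that on path 2, 18.2 kcal/mol, are about the same. Read as a gap, the barrier in electronic energy above the separated molecules at ωB97M-V/def2-TZVP//B3LYP-D3(BJ)/def2-SVP in the gas phase of path 2 and that of path 1 lie 0.3 kcal/mol apart, which counts as about the same, and path 1 and path 2 lie too close to name a winner.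

The next question concerns the build of the two transition states. Each of them holds a ring of five reacting atoms: N5, N4, N1, C3 and C9. The charges are IAO charges and the bond orders are of Wiberg's kind, in the IAO basis, at B3LYP-D3(BJ)/def2-SVP. The transition state is early in both paths. The two paths are about the same in the mean share of their change in bond order that the two forming bonds have made, the charge on N5 and the charge on N1, all at the transition state.

The paths part on one measure of the transition state, and the synchronicity at the transition state of path 2, 0.81, is smaller than that at the transition state of path 1, 0.87. The alkene carbons are the next atoms to look at. On path 1, where C3 meets N5 and C9 meets N1, these carbons show a charge of -0.06 e on C3 at the transition state of path 1 and a charge of -0.13 e on C9. On path 2, where C9 meets N5 and C3 meets N1, they show a charge of -0.06 e on C9 at the transition state of path 2 and a charge of -0.12 e on C3.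

The two ring products come next. The reaction energy in electronic energy between the separate, relaxed molecules of the two sides at ωB97M-V/def2-TZVP//B3LYP-D3(BJ)/def2-SVP in the gas phase on path 1, -33.0 kcal/mol, is lower than that on path 2, -30.8 kcal/mol.

The barrier in electronic energy above the separated molecules at B3LYP-D3(BJ)/def2-SVP in the gas phase on path 1, 10.6 kcal/mol, and that on path 2, 11.0 kcal/mol, are about the same.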